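`C[C@@H:5]([C:4](c1ncco1)=[O:1])[Si:2](C)(C)C`

C5 carries a methyl group and a trimethylsilyl group, whose silicon is Si2, and it is bonded to the carbonyl carbon C4. C4 holds the carbonyl oxygen O1 and an oxazole ring, joined through the ring carbon that sits between the ring oxygen and the ring nitrogen. The step as drawn is `C[C@@H:5]([C:4](c1ncco1)=[O:1])[Si:2](C)(C)C>>C/[CH:5]=[C:4](\c1ncco1)[O:1][Si:2](C)(C)C`.

Si2-O1 forms and Si2-C5 breaks. C5-C4 rises to a double bond and C4-O1 drops to a single bond. As drawn, from left to right, this step is a 1,3-shift of a silyl group from carbon to oxygen.

What would one expect from these structures? The forecaster reasoned that silicon would readily accept a fifth ligand. It expected the oxygen lone pair to begin binding to Si2 while Si2-C5 stayed largely intact. The Si2-O1 change should therefore come before the Si2-C5 change. The forecaster concluded that one transition state would then divide the path into two stages. It judged that early oxygen capture and late carbon release would balance, and it reasoned that the transition state would lie near the middle of the path. The forecaster thought that the arrangement around silicon would cost energy, and it expected the fifth ligand to lower that cost compared with a carbon-centred analogue.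

The path comes next, from the reactant end. What follows is electronic energy at B3LYP-D3(BJ)/def2-SVP in the gas phase wherever nothing else is named, with each barrier counted from the minimum at the reactant end of the path. The bond orders are of Wiberg's kind, in the IAO basis.

The atoms to watch on the climb are Si2, O1 and C5. 23% into the stretch of the path in which the bonds change, the electronic energy at B3LYP-D3(BJ)/def2-SVP in the gas phase stands at 21.6 kcal/mol above the minimum at the reactant end of the path; Si2-O1 is 2.28 Å long (bond order 0.15), Si2-C5 is 2.06 Å long (0.68).

Where does the transition state lie? The transition state lies at 52% of the stretch of the path in which the bonds change. The blind forecast that the transition state would be central holds: judged by how far the bond changes have come at the transition state, 53% on average (under 40% early, over 60% late), the transition state is central; the per cent of the stretch says where it lies on the way, which is another measure.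

How high is that saddle point? The calculation gives a barrier in electronic energy above the minimum at the reactant end of the path at ωB97M-V/def2-TZVP//B3LYP-D3(BJ)/def2-SVP in the gas phase that comes to 28.5 kcal/mol. Next to it stands a barrier in electronic energy above the minimum at the reactant end of the path at B3LYP-D3(BJ)/def2-SVP in the gas phase that comes to 31.4 kcal/mol. The blind forecast of 27.0 kcal/mol for the barrier in electronic energy above the minimum at the reactant end of the path at B3LYP-D3(BJ)/def2-SVP in the gas phase came out 4.4 kcal/mol too low.

Do Si2-O1 and Si2-C5 change together or one after the other? Si2-O1 is half changed at 51% of the stretch of the path in which the bonds change, and Si2-C5 is half changed at 49% of that stretch. The blind forecast that Si2-O1 would change before Si2-C5 along the path stays open: the calculation does not settle it.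

As for the shape of the path, the forecast that the path would run in two stages does not hold: the path runs in one stage.

Past the transition state the same three atoms, Si2, O1 and C5, are the ones to read. 100% into the stretch of the path in which the bonds change, the electronic energy at B3LYP-D3(BJ)/def2-SVP in the gas phase stands at 12.2 kcal/mol above the minimum at the reactant end of the path; Si2-O1 is 1.76 Å long (bond order 0.69), Si2-C5 is 2.78 Å long (0.03). The point at 100% of that stretch is not the path's end: its energy stands 24.9 kcal/mol above the minimum at the product end of the path. The step has a reaction energy of -12.7 kcal/mol in electronic energy between the minima at the two ends of the path at B3LYP-D3(BJ)/def2-SVP in the gas phase.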